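What is the barrier of this step, when one saddle point seems to carry several numbers?

Start with the labelled reaction, `CO[C:7]1=[CH:6][CH:3]=[CH:1]C1.C[C:2]#[C:5]C#N>>CO[C@:7]12C[C@H:1]([CH:3]=[CH:6]1)[C:5](C#N)=[C:2]2C`, and read the bonds off it. C7-C2 forms and C1-C5 forms, and these are the two new bonds that join the partners. The drawn structures show the rest: C7-C6 drops to a single bond, C3-C1 drops to a single bond, C6-C3 rises to a double bond, and C2-C5 drops to a double bond. At the transition state the reacting atoms form a ring of six atoms. As drawn, from left to right, this step is a Diels-Alder reaction with an alkyne as the dienophile.

The open questions concern how to quote the height of that saddle point. Which kind of energy is meant? From which zero is the count made? Does the number stay put when one of these choices changes?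

Let us agree on a convention: unless something else is named, an energy here is an electronic energy at ωB97M-V/def2-TZVP on geometries from B3LYP-D3(BJ)/def2-SVP in the gas phase and a barrier is counted from the separated molecules. On that footing the calculation gives the step a barrier of 19.0 kcal/mol above the separated molecules, in electronic energy at ωB97M-V/def2-TZVP//B3LYP-D3(BJ)/def2-SVP in the gas phase.

That is the bare electronic number, and the kinds of energy can now be taken one at a time, with the separated molecules as the zero throughout. Next comes a barrier of 20.3 kcal/mol above the separated molecules, in electronic energy with zero-point energy at ωB97M-V/def2-TZVP//B3LYP-D3(BJ)/def2-SVP in the gas phase. In the following place stands a barrier of 19.7 kcal/mol above the separated molecules, in enthalpy at ωB97M-V/def2-TZVP//B3LYP-D3(BJ)/def2-SVP in the gas phase. Turning to free energy, we reach a barrier of 32.2 kcal/mol above the separated molecules, in free energy (harmonic, 1 atm) at ωB97M-V/def2-TZVP//B3LYP-D3(BJ)/def2-SVP in the gas phase. The treatment of low modes is the next choice inside free energy, and it yields a barrier of 32.7 kcal/mol above the separated molecules, in free energy (low modes after Grimme, 1 atm) at ωB97M-V/def2-TZVP//B3LYP-D3(BJ)/def2-SVP in the gas phase.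

The standard state of a free energy for dissolved species is the reference concentration at which each species is counted, and here it takes the place of a reference pressure. On that reference the harmonic treatment yields a barrier of 30.3 kcal/mol above the separated molecules, in free energy (harmonic, 1 M) at ωB97M-V/def2-TZVP//B3LYP-D3(BJ)/def2-SVP in the gas phase. The low modes after Grimme, on the same reference, yield a barrier of 30.8 kcal/mol above the separated molecules, in free energy (low modes after Grimme, 1 M) at ωB97M-V/def2-TZVP//B3LYP-D3(BJ)/def2-SVP in the gas phase.

Now the zero. Taking the complex that the two partners form as the zero, the calculation arrives at a barrier of 21.3 kcal/mol above the complex of the two partners, in electronic energy at ωB97M-V/def2-TZVP//B3LYP-D3(BJ)/def2-SVP in the gas phase. In free energy the same zero carries a barrier of 25.1 kcal/mol above the complex of the two partners, in free energy (harmonic, 1 atm) at ωB97M-V/def2-TZVP//B3LYP-D3(BJ)/def2-SVP in the gas phase. With the low modes after Grimme, it carries a barrier of 23.7 kcal/mol above the complex of the two partners, in free energy (low modes after Grimme, 1 atm) at ωB97M-V/def2-TZVP//B3LYP-D3(BJ)/def2-SVP in the gas phase.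

How far apart do the two zeros lie? Counted from the complex of the two partners the barrier in electronic energy at B3LYP-D3(BJ)/def2-SVP in the gas phase is 4.4 kcal/mol higher than counted from the separated molecules. One caution: in a basis of this size each partner borrows the other's basis functions once the two are close, which lowers the complex and the transition state by a few kcal/mol against the separated molecules (basis-set superposition).

Where does the step lead? The step has a reaction energy that comes to -26.7 kcal/mol between the minima at the two ends of the path, in electronic energy at B3LYP-D3(BJ)/def2-SVP in the gas phase. The path has a reaction energy that comes to -32.4 kcal/mol between the minima at the two ends of the path, in electronic energy at ωB97M-V/def2-TZVP//B3LYP-D3(BJ)/def2-SVP in the gas phase.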